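`Br[C:2]#[N+:4][O-:9].C/[CH:7]=[CH:1]\CO`

Notes to self on the bromonitrile oxide plus butenol cycloaddition. The reacting atoms are C1, C2, N4, O9 and C7, and at the transition state they form a ring of five atoms. Three of them come from `Br[C:2]#[N+:4][O-:9]`: C2 carries the bromine, N4 sits in the middle with the formal positive charge, and O9 is the terminal oxygen with the formal negative charge. The other two come from `C/[CH:7]=[CH:1]\CO`: C7 carries the methyl group, C1 carries the hydroxymethyl group, and the two are joined by the alkene double bond.

The product is `C[C@H:7]1[O:9][N:4]=[C:2](Br)[C@H:1]1CO`. Reading the drawings against each other: C2-C1 forms and O9-C7 forms, so a five-membered ring closes with the bromine still on C2. C1-C7 drops to a single bond. The triple bond C2-N4 is drawn as a double bond in the product. Methyl and hydroxymethyl end up on neighbouring ring carbons, both of which are now stereocentres.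

Questions I want answered while walking the path. How many stages does the path have? Where along the bond changes does the transition state lie? How long are the two new bonds there, and what are their bond orders? How high is the climb? And where do both bonds stand once the energy has gone below the starting complex?

Bookkeeping before any numbers: the bond orders are of Wiberg's kind, in the IAO basis. Also, energies are given in electronic energy at B3LYP-D3(BJ)/def2-SVP in the gas phase, unless something else is named, and a barrier is counted from the complex of the two partners.

On the number of stages, the path has a single stage. That leaves one saddle point to locate, and judged by how far the bond changes have come, the transition state is early.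

Now the top of the path itself. The things to look at there are the two gaps across which the ring closes, the carbon-carbon one at the bromine-bearing end and the oxygen-carbon one at the methyl-bearing end. In the calculation, at 29% of the stretch of the path in which the bonds change the electronic energy at B3LYP-D3(BJ)/def2-SVP in the gas phase is 11.9 kcal/mol above the complex of the two partners, with C2-C1 at 2.31 Å (bond order 0.25), O9-C7 at 2.37 Å (0.19).

For each new bond I also note its own midpoint on the path. On the carbon side, C2-C1 is half changed at 47% of the stretch of the path in which the bonds change. On the oxygen side, O9-C7 is half changed at 54% of that stretch.

Next stop is a point on the product side of both midpoints. What to check there is again the pair of distances with their bond orders, and the sign of the energy against the complex. The computed path says that at 75% of the stretch of the path in which the bonds change the electronic energy at B3LYP-D3(BJ)/def2-SVP in the gas phase is 13.5 kcal/mol below the complex of the two partners, with C2-C1 at 1.76 Å (bond order 0.83), O9-C7 at 1.91 Å (0.65).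

Last, the height of the climb as a single figure for my summary card. The optimised saddle point corresponds to a barrier of 11.9 kcal/mol in electronic energy above the complex of the two partners at B3LYP-D3(BJ)/def2-SVP in the gas phase. A single-point energy on the same geometries comes out as a barrier of 15.5 kcal/mol in electronic energy above the complex of the two partners at ωB97M-V/def2-TZVP//B3LYP-D3(BJ)/def2-SVP in the gas phase.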